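At the reactant end of the path, before any bond has started to change, the whole step can be read from its drawing: `COc1cccc([C@:3]2(C(F)(F)F)[CH2:4][C:8](=O)[O:5]2)c1>>COc1cccc([C:3](C(F)(F)F)=[O:5])c1.O=[C:8]=[CH2:4]`. As drawn, from left to right, this step is a [2+2] cycloreversion of a beta-lactone to a ketene and a carbonyl compound.

Start with the molecule on the left, `COc1cccc([C@:3]2(C(F)(F)F)[CH2:4][C:8](=O)[O:5]2)c1`. Its four-membered ring is made of C3, C4, C8 and O5: C3 is joined to C4 and to O5, C4 is joined to C8, and C8 is joined to O5. C8 also carries a doubly bonded oxygen outside the ring, so the ring is a cyclic ester, with O5 as its ring oxygen. C4 is a plain methylene group between C3 and C8, and it carries two hydrogens and nothing else. The substituents all sit on C3, which has four neighbours and no hydrogen: O5, C4, the carbon of a trifluoromethyl group and a carbon of a benzene ring. That benzene ring has a methoxy group meta to the carbon that bears C3. C3 is drawn with a defined configuration and is the one stereocentre of the molecule.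

Now the bonds. Two bonds break, C4-C3 and O5-C8, and these two lie opposite each other in the ring. Each ring atom stays bonded to one of its ring neighbours: C3 stays with O5, and C4 stays with C8. C3-O5 rises to a double bond. C4-C8 rises to a double bond. The ring is gone, and its four atoms are shared out between two molecules.

On the right stand `COc1cccc([C:3](=[O:5])C(F)(F)F)c1` and `[CH2:4]=[C:8]=O`. In the ketone, C3 is the carbonyl carbon and O5 is the carbonyl oxygen. The trifluoromethyl group and the methoxy-bearing benzene ring stay on C3 as they were, and the stereocentre is gone. In the ketene, C4 is the methylene end, with its two hydrogens, and C8 stands between C4 and the oxygen that was the carbonyl oxygen of the ester. One molecule goes in, two come out, and every atom on both sides is formally neutral.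

At B3LYP-D3(BJ)/def2-SVP in the gas phase: electronic energies, counted from the minimum at the reactant end of the path; a bond's progress is the share made of its change in Wiberg bond order between the path's two ends. 52.3 kcal/mol is the barrier, +23.8 kcal/mol the reaction energy. The saddle point in numbers: C4-C3 2.34 Å (bond order 0.31) and O5-C8 1.72 Å (bond order 0.49). 60%: so far, on the mean, the two breaking bonds have come at the saddle point; over 143 steps of the class, computed alike, the median is 62%, and the middle eight tenths run from 55% to 68%: this step lies inside that span. Of these steps the half with a reaction energy of +25.4 kcal/mol or under has its saddle points at a median of 57%, the other half at 65%: in this class the bonds have come less far at the saddle points of the less uphill steps; this step is of the less uphill half. Its class beside two others computed alike, in the order of their median reaction energies; each gives that median and the median of how far the bonds have come at the saddle points: 118 steps of the kind a 1,3-dipolar cycloaddition of a nitrile oxide to an alkyne: -76.2 kcal/mol, 18%; 68 steps of the kind a [2+2] cycloaddition of two ketenes to a cyclobutane-1,3-dione: -27.8 kcal/mol, 39%; this step's own class, 143 steps: +25.4 kcal/mol, 62%. A next step of this step's class has 7 points to allow for around the class's median: eight of ten or more of its steps keep within that; less far the less uphill that next step is. This step's barrier is better taken from ωB97M-V/def2-TZVP, which on the same geometries gives 59.7 kcal/mol.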